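The question is which bonds change between which atoms in `C[C:9](=[O:4])[C:2](c1ccco1)=[C:6]=[O:3].[CH:8]#[CH:10]>>C[c:9]1[o:4][cH:8][cH:10][c:6](=[O:3])[c:2]1-c1ccco1`, and how far the barrier of this step depends on the way it is computed. In `C[C:9](=[O:4])[C:2](c1ccco1)=[C:6]=[O:3]` the reacting oxygen O4 is the carbonyl oxygen of an acetyl group: it is double-bonded to C9, and C9 carries a methyl group. C9 is singly bonded to C2, and C2 carries a furan ring, attached through the ring carbon next to the furan oxygen. C2 is also double-bonded to C6, the central carbon of the ketene unit, and C6 is double-bonded to O3. The other reactant, `[CH:8]#[CH:10]`, is the unsubstituted alkyne: C8 and C10 are joined by a triple bond, and each bears one hydrogen and nothing else. The step drawn here, read from left to right, is a [4+2] cycloaddition of an alpha-oxoketene with an alkyne to a 4H-pyran-4-one. Two bonds form: O4-C8 joins the acetyl oxygen to one alkyne carbon, and C6-C10 joins the ketene carbon to the other. O4-C9 drops to a single bond, C2-C6 drops to a single bond, and C9-C2 rises to a double bond. The triple bond C8-C10 becomes a double bond. The product `C[c:9]1[o:4][cH:8][cH:10][c:6](=[O:3])[c:2]1-c1ccco1` has a new six-membered ring of O4, C8, C10, C6, C2 and C9: O4 now bears C8 as well as C9, C6 bears O3 as the ring ketone oxygen, C9 keeps its methyl group, C2 its furan ring, and C8 and C10 one hydrogen each. The geometries come from B3LYP-D3(BJ)/def2-SVP; the barriers, electronic energies in the gas phase, count from the separated molecules. -5.2 kcal/mol: by so much this step's barrier moves from B3LYP/def2-SVP, 22.7 kcal/mol, to B3LYP-D3(BJ)/def2-SVP, 17.5 kcal/mol. For that change the class's median is -6.0 kcal/mol over 127 steps computed alike; eight of ten lie between -6.9 kcal/mol and -5.2 kcal/mol; this step lies at the upper edge of that span. For a next step of this class computed alike: add the class's median to the barrier at B3LYP/def2-SVP and allow for 0.9 kcal/mol: in eight of ten or more of these steps the sum lay that near the barrier at B3LYP-D3(BJ)/def2-SVP. For this step too the sum came within the allowance: 16.7 kcal/mol, 0.8 kcal/mol from its barrier at B3LYP-D3(BJ)/def2-SVP; with nothing added the two barriers lie 5.2 kcal/mol apart; this step is itself among the 127 steps counted.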